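A: The first thought on seeing the two structures went to one group: `COC[C:2]1=[CH:4][CH:5]=[CH:3][C@:6]1(C)[C:7](=O)OC>>COC[C@@:2]1([C:7](=O)OC)[CH:4]=[CH:5][CH:3]=[C:6]1C`.

B: Which group? Read the drawing for me first.

A: The ester group on the saturated ring carbon. On the left the five-membered ring holds C6, which bears a methyl group and the ester group, whose carbonyl carbon is C7. Its ring neighbour C2 bears the methoxymethyl group and is doubly bonded to C4, and the other ring double bond is C5-C3. On the right C7 sits on C2, and C2 has become the saturated ring carbon.

B: So which bonds change?

A: C7-C6 breaks and C7-C2 forms. In the ring, C2-C4 drops to a single bond and C6-C3 rises to a double bond, while C4-C5 rises to a double bond and C5-C3 drops to a single bond.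

As drawn, from left to right, this step is a [1,5]-sigmatropic shift of an acyl group around a cyclopentadiene ring.

B: What did the forecaster make of the group on the move?

A: The forecaster reasoned that a carbonyl carbon should migrate more easily than a plain alkyl carbon. It reasoned that the empty carbon-oxygen antibonding orbital could accept electron density from the diene. The ester was expected to do this much better than a methyl group would.

B: And the two other substituents, the methyl group on C6 and the methoxymethyl group on C2?

A: The forecaster judged both to be small. They were expected to raise the barrier slightly and to leave its nature alone. The forecaster weighed that slight load against the help from the carbonyl group, and it concluded that the barrier should come out from that balance.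

B: Where would the saddle point lie along the path?

A: The forecaster reasoned that both ends would carry two substituents on the saturated ring carbon. It assumed that the ester would simply exchange partners. It concluded that the overall energy change should be close to zero and that the transition state should be central.

B: And the two partial bonds?

A: The forecaster pictured C7 bridging C6 and C2 with two partial bonds of nearly equal length. It expected the breaking bond C7-C6 to be very slightly longer than the forming bond C7-C2.

B: Good. Now the calculation. Which energies are we speaking of?

A: Let me fix that: what follows is electronic energy at PBE0-D3(BJ)/def2-SVP on geometries from B3LYP-D3(BJ)/def2-SVP in the gas phase wherever nothing else is named, with each barrier counted from the minimum at the reactant end of the path.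

B: How high is the climb?

A: The calculation gives a barrier in electronic energy above the minimum at the reactant end of the path at PBE0-D3(BJ)/def2-SVP//B3LYP-D3(BJ)/def2-SVP in the gas phase that comes to 26.1 kcal/mol. The blind forecast of 25.0 kcal/mol for the barrier in electronic energy above the minimum at the reactant end of the path at PBE0-D3(BJ)/def2-SVP//B3LYP-D3(BJ)/def2-SVP in the gas phase lies 1.1 kcal/mol under the calculated value and counts as a hit.

B: And the step as a whole?

A: For the two ends the computed path gives a 0.0 kcal/mol reaction energy in electronic energy between the minima at the two ends of the path at PBE0-D3(BJ)/def2-SVP//B3LYP-D3(BJ)/def2-SVP in the gas phase. The path has a single stage, and the saddle point has a single imaginary frequency of 588i cm-1.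

B: Then the geometry of that saddle point. Take the new bond.

A: The optimised structure has C7-C2 measuring 1.86 Å at the transition state. The forecast of 2.14 Å for C7-C2 is 0.28 Å longer than the calculated value.

B: The old bond?

A: The same structure has C7-C6 measuring 1.86 Å. The forecast of 2.18 Å for C7-C6 is 0.32 Å longer than the calculated value.

B: What are the reference values at the minima?

A: The two ends supply C7-C6 measuring 1.53 Å at the reactant end of the path and C7-C2 measuring 1.54 Å at the product end of the path.

B: How does the ring look at the saddle point?

A: A word on terms: by bond order is meant the Wiberg bond order in the IAO basis, by charge the IAO charge, at B3LYP-D3(BJ)/def2-SVP. The bonds rising to double bonds show a bond order of 1.31 for C6-C3 at the transition state and a bond order of 1.44 for C4-C5. The two dropping to single bonds show a bond order of 1.31 for C2-C4 and a bond order of 1.45 for C5-C3.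

B: Which brings us to the two bonds at C7. How far have they come?

A: The computed values are a bond order of 0.45 for C7-C2 and a bond order of 0.45 for C7-C6. In terms of progress, C7-C2 has covered 48% of the way to its product bond order, and C7-C6 has covered 52% of the way to its product bond order.

B: And the motion across the saddle point?

A: Of the stretching of the two forming and breaking bonds in the imaginary mode, C7-C2 makes up 48%. The two forming and breaking bonds have made 50% of their change in bond order on average at the transition state.

B: So where does the saddle point lie?

A: The blind forecast that the transition state would be central holds: the saddle point is central.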